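`CS(=O)(=O)[N:1]=[N+:4]=[N-:2].C/[CH:3]=[CH:5]\OC(F)(F)F`

Notes to self: one azide, one alkene, one saddle point looked at with three levels.

Start with the groups. The azide carries a methanesulfonyl group on N1; N4 is its central nitrogen and N2 its terminal one. The alkene has a methyl group on C3 and a trifluoromethoxy group, attached through its oxygen, on C5, and these two groups stand cis on the double bond as drawn.

The reaction as drawn: `CS(=O)(=O)[N:1]=[N+:4]=[N-:2].C/[CH:3]=[CH:5]\OC(F)(F)F>>CS(=O)(=O)[N:1]1[N:4]=[N:2][C@@H:5](OC(F)(F)F)[C@H:3]1C`

As drawn, from left to right, this step is a 1,3-dipolar cycloaddition of an azide to an alkene.

Reading the two sides: N1-C3 forms and N2-C5 forms, so the two ends of the azide close onto the two alkene carbons. The product is a five-membered ring with the methyl group on C3 and the trifluoromethoxy group on C5. C3-C5 drops to a single bond, and N1-N4 drops to a single bond too. At the saddle point the reacting atoms form a ring of five atoms.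

The saddle point and the minima on both sides were optimised at B3LYP-D3(BJ)/def2-SVP, in the gas phase; each other level here is a single point on those structures. How high is the barrier at the geometry's own level? What does each single point give? And how far apart do the levels stand?

One convention for everything below: unless something else is named, barriers are counted from the separated molecules and given in electronic energy, in the gas phase, at B3LYP-D3(BJ)/def2-SVP. The optimised structures themselves give a 15.4 kcal/mol barrier in electronic energy above the separated molecules at B3LYP-D3(BJ)/def2-SVP in the gas phase. A first single point on them yields a 22.1 kcal/mol barrier in electronic energy above the separated molecules at B3LYP/6-31G(d)//B3LYP-D3(BJ)/def2-SVP in the gas phase. A second one yields a 20.7 kcal/mol barrier in electronic energy above the separated molecules at ωB97X-D/6-311+G(d,p)//B3LYP-D3(BJ)/def2-SVP in the gas phase.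

Next the two ends of the path, product against reactants, taken in that same order. The optimised minima give a -26.6 kcal/mol reaction energy in electronic energy between the separate, relaxed molecules of the two sides at B3LYP-D3(BJ)/def2-SVP in the gas phase. The first single point yields a -20.0 kcal/mol reaction energy in electronic energy between the separate, relaxed molecules of the two sides at B3LYP/6-31G(d)//B3LYP-D3(BJ)/def2-SVP in the gas phase. The second yields a -30.0 kcal/mol reaction energy in electronic energy between the separate, relaxed molecules of the two sides at ωB97X-D/6-311+G(d,p)//B3LYP-D3(BJ)/def2-SVP in the gas phase.

Now each single point set against the geometry's own level, for the barrier alone. For the first of them, from B3LYP-D3(BJ)/def2-SVP to B3LYP/6-31G(d)//B3LYP-D3(BJ)/def2-SVP the barrier, counted from the separated molecules, rises by 6.7 kcal/mol; both barriers are in electronic energy in the gas phase. For the second, from B3LYP-D3(BJ)/def2-SVP to ωB97X-D/6-311+G(d,p)//B3LYP-D3(BJ)/def2-SVP the barrier, counted from the separated molecules, rises by 5.3 kcal/mol; both barriers are in electronic energy in the gas phase.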